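What happens, bond by bond, in the step `C[N@+:2](c1ccccc1F)([CH2:7][C:6]#[CH:3])[O-:8]>>C[N:2](c1ccccc1F)[O:8][CH:3]=[C:6]=[CH2:7]`, and how high is its barrier?

C3-O8 forms and C7-N2 breaks. As drawn, from left to right, this step is a [2,3] shift of propargylamine N-oxides to O-allenyl hydroxylamines. The two drawings show the nitrogen-oxygen bond staying in place, so O8 remains attached to N2 and becomes attached to the other end of the carbon chain. N2 also keeps its methyl group and its fluorophenyl ring. In the reactant, N2 bears a formal positive charge and O8 a formal negative charge; the product bears neither. C6-C7 is single in the reactant and gains double-bond character, while C3-C6, a triple bond in the reactant, is a double bond in the product. C3 is the terminal alkyne carbon with its hydrogen, and C7 is the methylene carbon attached to N2.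

Four questions remain open. How long are the two reacting bonds at the transition state? How far has each come, and which has come further? What happens to the charges on O8 and C7? How high is the barrier, and where does the step end?

The ends of the path anchor the two bonds, with C7-N2 measuring 1.54 Å at the reactant end of the path and C3-O8 measuring 1.38 Å at the product end of the path. Between those ends, the saddle point has lengths of 2.47 Å for C3-O8 and 2.07 Å for C7-N2 at the transition state. Charges are IAO charges and bond orders are Wiberg bond orders in the IAO basis. In these terms, the reacting bonds show a bond order of 0.16 for C3-O8 at the transition state and a bond order of 0.42 for C7-N2. The carbon chain at this point carries a bond order of 1.32 for C6-C7 and a bond order of 2.61 for C3-C6.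

C3-O8 stands at 15% of its change in bond order, and C7-N2 stands at 53% of its change in bond order. C7-N2 is further along than C3-O8 at the transition state. On average the two forming and breaking bonds stand at 34% of their change in bond order at the transition state, with a synchronicity of 0.44 at the transition state. The saddle point is early.

Now the charges, taken atom by atom. The oxygen appears in the calculation as O8 with a charge of -0.68 e at the reactant end of the path and O8 with a charge of -0.49 e at the transition state. The methylene carbon appears as C7 with a charge of -0.17 e at the reactant end of the path and C7 with a charge of -0.26 e at the transition state.

That leaves the energy. Unless something else is named, barriers are counted from the reactant at its lowest located minimum and given in electronic energy, in the gas phase, at B3LYP-D3(BJ)/def2-SVP. With the saddle point and the minima on both sides kept as optimised at B3LYP-D3(BJ)/def2-SVP, the barrier in electronic energy above the reactant at its lowest located minimum in the gas phase comes to 11.7 kcal/mol at B3LYP-D3(BJ)/def2-SVP, 22.8 kcal/mol at M06-2X/def2-TZVP, 21.8 kcal/mol at ωB97M-V/def2-TZVP and 20.2 kcal/mol at ωB97X-D/6-311+G(d,p).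

What does a surrounding continuum do to this climb? The barrier, counted from the reactant at its lowest located minimum, rises by 3.0 kcal/mol on the way from the gas phase into the SMD (solvation model based on density) continuum model of acetonitrile, at B3LYP-D3(BJ)/def2-SVP, in electronic energy. For the second continuum medium, the barrier, counted from the reactant at its lowest located minimum, rises by 1.1 kcal/mol on the way from the gas phase into the SMD (solvation model based on density) continuum model of toluene, at B3LYP-D3(BJ)/def2-SVP, in electronic energy.

The step closes with a -25.5 kcal/mol reaction energy at B3LYP-D3(BJ)/def2-SVP in the gas phase, in electronic energy, between the reactant and the product, each at its lowest located minimum. For steps of this kind the more reliable ωB97M-V/def2-TZVP puts the reaction energy about 6 kcal/mol higher than B3LYP-D3(BJ)/def2-SVP does, which would make it about -20 kcal/mol for this step.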